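`[CH2:8]=[O+:3][O-:2].CC(C)(C)[CH:9]=[CH2:6]>>CC(C)(C)[CH:9]1[CH2:8][O:3][O:2][CH2:6]1`

`[CH2:8]=[O+:3][O-:2].CSc1ccc([CH:9]=[CH2:6])cc1>>CSc1ccc([CH:9]2[CH2:8][O:3][O:2][CH2:6]2)cc1`

One class holds both reactions shown: taken from left to right as drawn, either one is a 1,3-dipolar cycloaddition of a carbonyl oxide to an alkene.

The two reactions differ in one group, the one on C9: a tert-butyl group in the tert-butyl member, a 4-(methylthio)phenyl group in the 4-(methylthio)phenyl member. On the left-hand side of each stand two molecules. One is the carbonyl oxide, in which the methylene carbon C8 carries a double bond to O3, and O3, formally positive, is joined to the formally negative O2. The other is the alkene, with the terminal methylene carbon C6 doubly bonded to C9. The right-hand side of each holds one molecule, a saturated five-membered ring of three carbon atoms and two neighbouring oxygen atoms. Around this ring the sequence is C9, C8, O3, O2, C6. Two bonds are new there: C8-C9 forms and O2-C6 forms. C8-O3 drops to a single bond, C9-C6 drops to a single bond, and the formal charges on O3 and O2 are gone. The changed group sits on C9 on both sides, an atom whose bonds change: an alkene carbon on the left, a ring carbon on the right. In the 4-(methylthio)phenyl member the sulfur stands on the benzene ring, para to the carbon that bears C9.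

A reaction energy is, for both members, the difference between the separate, relaxed molecules of the two sides, left-hand side subtracted from right-hand side; lower means more negative or less positive, and a lower member is named only where the two differ by more than 1.0 kcal/mol; only the level changes; the reaction energies stay electronic and in the gas phase; reactants and products keep the structures optimised at B3LYP-D3(BJ)/def2-SVP, at whichever level their energy is computed. At B3LYP-D3(BJ)/def2-SVP the tert-butyl member shows a reaction energy of -66.7 kcal/mol, the 4-(methylthio)phenyl member one of -64.4 kcal/mol: a difference of 2.3 kcal/mol, and the tert-butyl member lies lower. The tert-butyl member has a reaction energy of -59.8 kcal/mol at B3LYP-D3(BJ)/def2-TZVP, the 4-(methylthio)phenyl member one of -57.7 kcal/mol, so that the tert-butyl member lies 2.1 kcal/mol lower. On paper, the 4-(methylthio)phenyl member's reaction forwards and the tert-butyl member's backwards add up to an exchange, whose energy is the 4-(methylthio)phenyl member's reaction energy less the tert-butyl member's. From B3LYP-D3(BJ)/def2-SVP to B3LYP-D3(BJ)/def2-TZVP, +6.9 kcal/mol is the shift of the tert-butyl member's reaction energy and +6.7 kcal/mol that of the 4-(methylthio)phenyl member's; the difference between the two changes by 0.2 kcal/mol, from +2.3 kcal/mol to +2.1 kcal/mol. For this class the count runs over 196 pairs, which draw on 175 reactions: the median shift of a reaction energy is 6.9 kcal/mol in size, the median change of a difference 0.4 kcal/mol; eight in ten differences change by 0.9 kcal/mol or less; ranking is possible at B3LYP-D3(BJ)/def2-SVP for 136 pairs: at B3LYP-D3(BJ)/def2-TZVP the ranking comes out the same in 126, opposite in none, too close to call in 10; this pair was itself counted. If a further pair from the class is to be judged, take the difference at B3LYP-D3(BJ)/def2-TZVP to be its value at B3LYP-D3(BJ)/def2-SVP: within 0.9 kcal/mol of that value eight times out of ten; of the 136 ranked pairs the ranking survives in 126; the 0.4 kcal/mol of a difference compares with 6.9 kcal/mol for a reaction energy on its own: at least double; the counts compare one setting with the other and give no verdict on either level. Carried over unchanged, this pair's difference would be off by 0.2 kcal/mol, within the 0.9 kcal/mol allowed; the tert-butyl member stays the lower member, at B3LYP-D3(BJ)/def2-SVP and at B3LYP-D3(BJ)/def2-TZVP.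

How often such an estimate holds was counted on some computed cases of the class; for further cases it may hold less often.

With the geometries unchanged, a better level, ωB97M-V/def2-TZVP, gives reaction energies of -70.0 kcal/mol for the tert-butyl member and -68.8 kcal/mol for the 4-(methylthio)phenyl member.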